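You asked which bond forms and which breaks in this step, and the drawing holds the answer: `[Pd+:2](<-[OH:1][B-:6]1([c:3]2ccc(cc2)F)OCCO1)([c:5]1c(Cc2ccccc2)n(CC(O)=O)c(c(NC(=O)NC(C)(C)C)n1)=O)<-[P:4](c1ccccc1)(C)C>>[Pd:2](<-[OH:1][B:6]1OCCO1)([c:3]1ccc(cc1)F)(<-[P:4](C)(c1ccccc1)C)[c:5]1nc(c(=O)n(CC(O)=O)c1Cc1ccccc1)NC(=O)NC(C)(C)C`. Pd2-C3 forms and C3-B6 breaks. The group that changes partner is the fluorophenyl ring attached through C3, with its fluorine para to that carbon. A neural network potential named OrbMol v2 gave both geometries and energies. Now read the rest of the drawing. Pd2 holds a pyrazinone ring through C5, and that ring carries a benzyl group, a carboxymethyl group on a ring nitrogen and a tert-butyl urea. O1 is a hydroxy oxygen that is bonded to B6 and gives both electrons to Pd2, which ties the metal to the boron. Besides O1 and C3, B6 holds the oxygens of an ethylene glycol ring, and it carries a formal negative charge against the formal positive charge on Pd2. What happens here is an aryl transfer from boron to palladium (a transmetalation). The phosphine is dimethylphenylphosphine, bound through P4.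

The drawing leaves several things open. Where does the moving carbon stand before the transfer begins? At the start C3 is bound to B6 and already reaches the fourth site on Pd2. How are the groups arranged around the metal as the transfer happens? At the saddle point C3 stands opposite P4, and O1 opposite C5. How far along is the transfer at the transition state? Pd2-C3 is 2.16 Å at the transition state, against 2.35 Å in the first minimum and 2.04 Å in the second minimum. In the first minimum C3-B6 is 1.64 Å, at the transition state 2.02 Å. The potential imitates ωB97M-V/def2-TZVPD. Does the pyrazinone carbon take part? Pd2-C5 stays at 1.98 Å throughout. What happens to the oxygen that links the metal and the boron? Pd2-O1 moves from 2.13 Å in the first minimum to 2.16 Å in the transition state, and B6-O1 is 1.46 Å at the transition state, against 1.55 Å in the first minimum and 1.38 Å in the second minimum. What becomes of the shape at boron as the aryl carbon departs? The sum of the three oxygen-boron-oxygen angles at B6 is 325° in the first minimum, 342° at the saddle point and 360° in the second minimum.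

Last comes the energy. Gas-phase electronic energy is meant, counted from the starting form. The transfer has a 13.0 kcal/mol barrier. One initial conformer underlies the barrier. The end lies at 0.6 kcal/mol against the start, which counts as level. Only this one step of the cycle was computed.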